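`CO[C:1]([O:4][C@H:7](C(F)(F)F)[CH:6]=[CH2:5])=[CH2:8]`

You ask: when the group on C7 of this rearrangement is swapped, what happens to the barrier, and what else changes along with it?

One new bond has to be made and one has to be broken: C8-C5 forms and O4-C7 breaks. Around them, C1-O4 rises to a double bond, C7-C6 rises to a double bond, and C8-C1 and C6-C5 each drop to a single bond. You can trace all of this in the trifluoromethyl member, `CO[C:1]([O:4][C@H:7](C(F)(F)F)[CH:6]=[CH2:5])=[CH2:8]>>CO[C:1](=[O:4])[CH2:8][CH2:5]/[CH:6]=[CH:7]/C(F)(F)F`. Walk round the reacting atoms: C1, O4, C7, C6, C5, C8, and back to C1, so they form a ring of six atoms.

What differs from member to member? The group on C7, the ring atom that gives up O4. That group stands outside the ring of reacting atoms, directly on C7, and in the product it is still on C7, at the new double bond to C6. The four reactants are the trifluoromethyl member `[CH2:5]=[CH:6][C@H:7]([O:4][C:1](=[CH2:8])OC)C(F)(F)F`, the isopropyl member `[CH2:5]=[CH:6][C@H:7]([O:4][C:1](=[CH2:8])OC)C(C)C`, the cyano member `[CH2:5]=[CH:6][C@@H:7](C#N)[O:4][C:1](=[CH2:8])OC` and the methyl member `[CH2:5]=[CH:6][C@@H:7](C)[O:4][C:1](=[CH2:8])OC`. Sort them by what is drawn. In all four, the atom joined to C7 is a carbon. The isopropyl and methyl groups hold carbon and hydrogen alone, the trifluoromethyl group carries three fluorines, and the cyano group ends in a nitrogen on a triple bond.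

Two questions are now open. How high is the barrier for each member? And which other quantity changes from member to member along with it?

Take the heights now. The level is ωB97M-V/def2-TZVP//B3LYP-D3(BJ)/def2-SVP in the gas phase and the energies are given in electronic energy, unless something else is named; a barrier is counted from the reactant at its lowest located minimum. The calculation finds a 24.5 kcal/mol barrier in electronic energy above the reactant at its lowest located minimum at ωB97M-V/def2-TZVP//B3LYP-D3(BJ)/def2-SVP in the gas phase for the trifluoromethyl member. Next on our list stands a 23.5 kcal/mol barrier in electronic energy above the reactant at its lowest located minimum at ωB97M-V/def2-TZVP//B3LYP-D3(BJ)/def2-SVP in the gas phase for the isopropyl member. The remaining two go side by side: the barrier in electronic energy above the reactant at its lowest located minimum at ωB97M-V/def2-TZVP//B3LYP-D3(BJ)/def2-SVP in the gas phase for the cyano member, 22.7 kcal/mol, and that for the methyl member, 22.6 kcal/mol, are about the same. The series as a whole covers a range of 1.9 kcal/mol between the lowest and the highest value of the barrier in electronic energy above the reactant at its lowest located minimum at ωB97M-V/def2-TZVP//B3LYP-D3(BJ)/def2-SVP in the gas phase in the series.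

Now one quantity at a time, beginning with the energy between the two sides of the step. For these four reactions, in rising order of the reaction energy in electronic energy between the separate, relaxed molecules of the two sides at ωB97M-V/def2-TZVP//B3LYP-D3(BJ)/def2-SVP in the gas phase: the cyano member, -43.0 kcal/mol; the trifluoromethyl member, -38.7 kcal/mol; the methyl member, -36.2 kcal/mol, and the isopropyl member, -35.2 kcal/mol, about the same.

Which distance separates C8 and C5 at the transition state in each member? In rising order of the length of C8-C5 at the transition state: the trifluoromethyl member, 2.43 Å; the isopropyl member, 2.51 Å, and the methyl member, 2.51 Å, about the same; the cyano member, 2.58 Å.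

Next comes the measure of bond change: the bond orders are of Wiberg's kind, in the IAO basis, at B3LYP-D3(BJ)/def2-SVP. With that measure, how far have the forming and the breaking bond come in the trifluoromethyl member? C8-C5 has covered 27% of the way to its product bond order at the transition state of the trifluoromethyl member, and O4-C7 has covered 46% of the way to its product bond order. On average the two forming and breaking bonds stand at 37% of their change in bond order. Turn to the isopropyl and methyl members: on average the two forming and breaking bonds stand at 36% of their change in bond order at the transition state of the isopropyl member, and on average the two forming and breaking bonds stand at 36% of their change in bond order at the transition state of the methyl member. At the transition state of the isopropyl member, O4-C7 is further along than C8-C5, and at the transition state of the methyl member, C8-C5 is less advanced than O4-C7. Now the cyano member: C8-C5 has covered 21% of the way to its product bond order at the transition state of the cyano member, and O4-C7 has covered 45% of the way to its product bond order. O4-C7 is further along than C8-C5 at the transition state of the cyano member.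

How evenly do the two bonds change in each member? In rising order of the synchronicity at the transition state: the cyano member, 0.63, and the isopropyl member, 0.66, and the methyl member, 0.67, about the same; the trifluoromethyl member, 0.74.

And where does the saddle point stand along the path? The transition state is early in all four members.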